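As drawn, the azide `C[Si](C)(C)[N:2]=[N+:7]=[N-:4]` carries a trimethylsilyl group on N2, while N4 at the other end of the chain bears no substituent and N7 stands between them. In the alkene `[CH2:3]=[CH:6][N+](=O)[O-]` the nitro group sits on C6, and C3 is a plain methylene end. In the step considered, `C[Si](C)(C)[N:2]=[N+:7]=[N-:4].O=[N+]([O-])[CH:6]=[CH2:3]>>C[Si](C)(C)[N:2]1[N:7]=[N:4][C@H:6]([N+](=O)[O-])[CH2:3]1`, the new bonds N2-C3 and N4-C6 form, and the product `C[Si](C)(C)N1C[C@@H]([N+](=O)[O-])N=N1` holds a ring of five atoms. The silylated nitrogen is thus joined to the methylene carbon, and the free azide terminus to the carbon that bears the nitro group.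

From the structures alone, the forecaster reasoned that the filled orbital of the azide should interact with the empty orbital of the nitroalkene. It thought that these orbitals would be largest on N4 and on C3 (mistakenly for the azide, whose filled orbital is largest on the substituted nitrogen N2), and from that error concluded that the pairing drawn above should be the electronically poorer match. The forecaster judged that the silyl group would find more room at the methylene end, and that this should partly compensate. A barrier toward the upper end of what azide additions to such alkenes usually show was therefore expected. For the reaction energy, the forecaster argued that trading two pi bonds for two sigma bonds should release much energy, and that the lost conjugation of the nitro group with the alkene would offset part of it.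

A convention comes before any value: energies are given in electronic energy at ωB97M-V/def2-TZVP//B3LYP-D3(BJ)/def2-SVP in the gas phase, unless something else is named, and a barrier is counted from the separated molecules. For the saddle point, whose reacting atoms form a ring of five, the calculation gives a 16.3 kcal/mol barrier in electronic energy above the separated molecules at ωB97M-V/def2-TZVP//B3LYP-D3(BJ)/def2-SVP in the gas phase. On the height of this step, the blind forecast of 18.0 kcal/mol for the barrier in electronic energy above the separated molecules at ωB97M-V/def2-TZVP//B3LYP-D3(BJ)/def2-SVP in the gas phase was 1.7 kcal/mol too high, which counts as a hit. The product side lies at a reaction energy of -24.1 kcal/mol in electronic energy between the separate, relaxed molecules of the two sides at ωB97M-V/def2-TZVP//B3LYP-D3(BJ)/def2-SVP in the gas phase. The blind forecast of -30.0 kcal/mol for the reaction energy in electronic energy between the separate, relaxed molecules of the two sides at ωB97M-V/def2-TZVP//B3LYP-D3(BJ)/def2-SVP in the gas phase was 5.9 kcal/mol too low.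

The same saddle point can be quoted with other values once the method is changed: with the saddle point and the minima on both sides kept as optimised at B3LYP-D3(BJ)/def2-SVP, the barrier in electronic energy above the separated molecules in the gas phase comes to 11.0 kcal/mol at B3LYP-D3(BJ)/def2-SVP, 10.2 kcal/mol at PBE0-D3(BJ)/def2-SVP, 13.8 kcal/mol at PBE0-D3(BJ)/def2-TZVP, 19.0 kcal/mol at ωB97X-D/def2-TZVP and 16.3 kcal/mol at ωB97M-V/def2-TZVP. Set against the level of the geometry itself, in electronic energy in the gas phase, the change from B3LYP-D3(BJ)/def2-SVP to PBE0-D3(BJ)/def2-SVP//B3LYP-D3(BJ)/def2-SVP moves the barrier, counted from the separated molecules, by 0.8 kcal/mol, which counts as about the same. With the other basis set for that functional, in electronic energy in the gas phase, the change from B3LYP-D3(BJ)/def2-SVP to PBE0-D3(BJ)/def2-TZVP//B3LYP-D3(BJ)/def2-SVP raises the barrier, counted from the separated molecules, by 2.8 kcal/mol. For the remaining functional of the set, in electronic energy in the gas phase, the change from B3LYP-D3(BJ)/def2-SVP to ωB97X-D/def2-TZVP//B3LYP-D3(BJ)/def2-SVP raises the barrier, counted from the separated molecules, by 8.0 kcal/mol.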